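A: The forecaster saw the structures, the bonds that change, the level, the medium and what was asked. It saw no number of the calculation. The step as drawn: `C1CCC(=O)C2=C1N(C(N)=C([C@@H]2c1[c:6]([Cl:7])n(nc1C)-c1ccc(cc1)C)C#N)c1cnccc1.C[NH:5]C>>c1(ccc(C)cc1)-n1nc(c([C@H]2C(=C(N)N(C3CCCC(C2=3)=O)c2cccnc2)C#N)[c:6]1[NH+:5](C)C)C.[Cl-:7]`

B: What can be read off that drawing?

A: C6 is a carbon of the five-membered ring and bears Cl7, and N5 is the nitrogen of the dimethylamine. C6-N5 forms and C6-Cl7 breaks. On the right, N5 carries a positive charge and chlorine stands as chloride. The step is an attack by a neutral amine at a chlorine-bearing heteroaryl carbon.

B: What cost did the forecaster attach to that?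

A: The forecaster reasoned that a neutral pair of molecules must separate charge in the gas phase. That should make the step costly.

B: Could the ring help?

A: The forecaster judged the ring a poor electrophile. It reasoned that C6 has no nitro or similar acceptor to hold negative charge. It assumed the cyano and ketone groups to be unable to delocalize charge from C6, but mistakenly put this down to their being twisted out of conjugation, when in fact a saturated carbon separates them from the five-membered ring. Losing translational and rotational freedom in a bimolecular step should then add to the electronic barrier.

B: And what did it picture at the saddle point?

A: The forecaster pictured the nitrogen nearly bonded to C6. It expected C6-N5 to be somewhat longer than the final single bond. It also expected C6-Cl7 to be clearly stretched, since charge must build on chlorine for the poor ring to accept the nucleophile.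

B: What height comes out of the calculation?

A: Behind the geometries and energies stands a neural network potential named OrbMol v2. The zero is the isolated molecules, with gas-phase free energy (low modes treated after Grimme, 298 K, 1 atm). For this step the calculation arrives at a 42.1 kcal/mol barrier. The blind guess of 44.0 kcal/mol for the barrier came out 1.9 kcal/mol too high. The barrier rests on a single initial conformer.

B: Now the two bonds.

A: GFN2-xTB yielded both the charges and the Wiberg bond orders. The saddle point has C6-N5 with a bond order of 0.52 in the transition structure and C6-Cl7 with a bond order of 0.70.

B: Which way has charge moved between the two molecules?

A: The dimethylamine has given up electron density at the saddle point, and the substrate has taken up electron density at the saddle point.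

B: What are the lengths of the bond to nitrogen?

A: The computed structures have C6-N5 at 1.46 Å at the path's end and C6-N5 measuring 1.77 Å at the saddle. The forecast of 1.70 Å for C6-N5 came out 0.07 Å too short.

B: And the bond to chlorine?

A: Here the optimised structures give C6-Cl7 at 1.71 Å at the start of the path and C6-Cl7 measuring 1.97 Å at the transition state. The guess of 2.25 Å for C6-Cl7 turned out 0.28 Å too long. The potential mimics ωB97M-V with def2-TZVPD. To agree with DFT on similar steps, the energy of the saddle point was lowered by three tenths of a kcal/mol.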